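`c1ccc([C:4](=[S:5])[O:2][c:6]2ccccc2)cc1`

C6-S5 has to be made and C6-O2 has to be broken in this step: `c1ccc([C:4](=[S:5])[O:2][c:6]2ccccc2)cc1>>c1ccc([C:4]([S:5][c:6]2ccccc2)=[O:2])cc1`. I read a drawing like this the way I read any scheme at the bench: what is attached to what on each side. On the left, C6 is a carbon of a phenyl ring and is bonded to O2. O2 in turn is bonded to C4, and C4 carries S5 as a double bond. On the right, the same ring carbon C6 is bonded to S5, and C4 carries O2 as a double bond. So O2-C4 rises to a double bond and C4-S5 drops to a single bond, although neither of those two atoms leaves C4 in the drawing. C4 keeps its own phenyl ring on both sides. The ring that holds C6 keeps all its ring bonds as drawn; it simply changes its point of attachment from oxygen to sulfur. One molecule goes in and one comes out, with the same atoms on both sides and no reagent drawn.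

As drawn, from left to right, this step is a 1,3 shift of an aryl group from oxygen to sulfur in O-aryl thiono compounds.

What I want from a calculation on this step is practical: the height of the climb, where the top lies, and how the two bonds stand on the way. Here the two bonds are followed by length and by bond order, and by bond order is meant the Wiberg bond order in the IAO basis. For the energies, unless something else is named, barriers are counted from the minimum at the reactant end of the path and given in electronic energy, in the gas phase, at B3LYP-D3(BJ)/def2-SVP. The path has a single stage.

Where does the transition state lie? 49% of the stretch of the path in which the bonds change lies before the transition state, and at the transition state the two forming and breaking bonds stand, on average, at 54% of their change in bond order; under 40% counts as early and over 60% as late, so it is central; the per cent of the stretch measures something else, the place on the way.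

What do C6-S5 and C6-O2 look like at the highest point? 49% of the way along the stretch of the path in which the bonds change, the electronic energy at B3LYP-D3(BJ)/def2-SVP in the gas phase lies 41.8 kcal/mol above the minimum at the reactant end of the path; C6-S5 measures 2.29 Å (bond order 0.54), C6-O2 measures 1.87 Å (0.43).

What does it cost to get there? The calculation gives a barrier of 41.8 kcal/mol at B3LYP-D3(BJ)/def2-SVP in the gas phase, in electronic energy, above the minimum at the reactant end of the path. Beside it stands a barrier of 43.2 kcal/mol at ωB97M-V/def2-TZVP//B3LYP-D3(BJ)/def2-SVP in the gas phase, in electronic energy, above the minimum at the reactant end of the path.

And how do C6-S5 and C6-O2 stand towards the far side of the stretch? 96% of the way along the stretch of the path in which the bonds change, the electronic energy at B3LYP-D3(BJ)/def2-SVP in the gas phase lies 16.0 kcal/mol above the minimum at the reactant end of the path; C6-S5 measures 1.97 Å (bond order 0.94), C6-O2 measures 2.26 Å (0.04). The path goes on beyond the point at 96% of that stretch: the energy there is still 25.3 kcal/mol above the minimum at the product end of the path. The step comes out with a reaction energy of -9.3 kcal/mol at B3LYP-D3(BJ)/def2-SVP in the gas phase, in electronic energy, between the minima at the two ends of the path.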